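When `[CH2:8]=[CH:4][C:3](=[CH2:9])C1CC1` meets `C[N:2]=[O:6]`, which end of the diene takes the nitrogen, C8 or C9?

I read the diene before anything else. C9 is a methylene end, bonded to C3, and C3 carries the cyclopropyl group. C8 is the other methylene end, bonded to C4, and C4 carries one hydrogen. A single bond joins C3 and C4. The cyclopropyl group stays as drawn on every route. The partner brings two reacting atoms: N2, which carries a methyl group, doubly bonded to O6.

Each end of the diene needs one of those two atoms. The six atoms C8, C4, C3, C9, O6 and N2 then close a ring. There are two ways to pair them, and I write out both.

Take the para pairing: `C1CC1[C:3]([CH:4]=[CH2:8])=[CH2:9].C[N:2]=[O:6]>>C[N:2]1[CH2:8][CH:4]=[C:3](C2CC2)[CH2:9][O:6]1`. C8-N2 forms and C9-O6 forms. C4-C3 rises to a double bond. C8-C4 drops to a single bond, C3-C9 drops to a single bond, and N2-O6 drops to a single bond. The product is `C[N:2]1[CH2:8][CH:4]=[C:3](C2CC2)[CH2:9][O:6]1`, where C3 reaches O6 through C9.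

Now the meta pairing: `C1CC1[C:3]([CH:4]=[CH2:8])=[CH2:9].C[N:2]=[O:6]>>C[N:2]1[CH2:9][C:3](C2CC2)=[CH:4][CH2:8][O:6]1`. C9-N2 forms and C8-O6 forms. C3-C4 again rises to a double bond, and C8-C4, C3-C9 and N2-O6 again drop to single bonds. The product is `C[N:2]1[CH2:9][C:3](C2CC2)=[CH:4][CH2:8][O:6]1`, where C3 reaches N2 through C9.

Each pairing goes by two names, endo and exo, with the same bonds and the same product. I count four paths from one pair of molecules. Three things are open. How far has each new bond come at each transition state? What barrier does each path have? Which pairing is favoured?

I will follow bond orders as well as lengths, and the bond orders are of Wiberg's kind, in the IAO basis, at B3LYP-D3(BJ)/def2-SVP.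

I begin with the para pairing under its endo name. The optimised structure has lengths of 1.94 Å for C8-N2 and 2.56 Å for C9-O6 at the transition state of the endo para path. C8-N2 stands at 44% of its change in bond order, and C9-O6 stands at 16% of its change in bond order.

Same pairing, other name. Here the calculation finds lengths of 1.99 Å for C8-N2 and 2.21 Å for C9-O6 at the transition state of the exo para path. C8-N2 stands at 45% of its change in bond order, and C9-O6 stands at 31% of its change in bond order.

I switch to the meta pairing, endo name, with nitrogen now on the other methylene end. The computed structure shows lengths of 1.94 Å for C9-N2 and 2.62 Å for C8-O6 at the transition state of the endo meta path. C9-N2 stands at 45% of its change in bond order, and C8-O6 stands at 13% of its change in bond order.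

One name remains. Its saddle point has lengths of 1.93 Å for C9-N2 and 2.33 Å for C8-O6 at the transition state of the exo meta path. C9-N2 stands at 50% of its change in bond order, and C8-O6 stands at 26% of its change in bond order.

That settles the geometry. Now I need the heights of these four saddle points. Unless something else is named, an energy here is an electronic energy at ωB97M-V/def2-TZVP on geometries from B3LYP-D3(BJ)/def2-SVP in the gas phase, and a barrier is counted from the separated molecules. I put all four next to each other. In rising order of the barrier in electronic energy above the separated molecules at ωB97M-V/def2-TZVP//B3LYP-D3(BJ)/def2-SVP in the gas phase: the endo meta path, 12.5 kcal/mol; the endo para path, 14.2 kcal/mol; the exo meta path, 20.8 kcal/mol, and the exo para path, 21.6 kcal/mol, about the same.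

I turn to the pairing question for the two endo names. The endo meta path is favoured over the endo para path, of the paths computed. For the gap, the barrier in electronic energy above the separated molecules at ωB97M-V/def2-TZVP//B3LYP-D3(BJ)/def2-SVP in the gas phase of the endo meta path lies 1.7 kcal/mol below that of the endo para path. I keep the meta pairing and change the name. The barrier in electronic energy above the separated molecules at ωB97M-V/def2-TZVP//B3LYP-D3(BJ)/def2-SVP in the gas phase of the exo meta path lies 8.3 kcal/mol above that of the endo meta path. Across all four I get a range of 9.1 kcal/mol between the lowest and the highest value of the barrier in electronic energy above the separated molecules at ωB97M-V/def2-TZVP//B3LYP-D3(BJ)/def2-SVP in the gas phase in the series.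

What sets the transition states apart? I ask about the two new bonds on each path. At the transition state of the endo para path, C9-O6 is less advanced than C8-N2. C9-N2 is further along than C8-O6 at the transition state of the endo meta path, and C9-N2 is further along than C8-O6 at the transition state of the exo meta path. As for the position along the path, the transition state is early in all four paths.

Next I look at the two products. In rising order of the reaction energy in electronic energy between the separate, relaxed molecules of the two sides at ωB97M-V/def2-TZVP//B3LYP-D3(BJ)/def2-SVP in the gas phase: the endo para path, -36.3 kcal/mol, and the exo para path, -36.3 kcal/mol, and the endo meta path, -36.1 kcal/mol, and the exo meta path, -36.1 kcal/mol, about the same.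

One check remains on the two endo names, with the energies of the geometry calculation itself. I note a 4.8 kcal/mol barrier in electronic energy above the separated molecules at B3LYP-D3(BJ)/def2-SVP in the gas phase on the endo para path. Beside it stands a 2.8 kcal/mol barrier in electronic energy above the separated molecules at B3LYP-D3(BJ)/def2-SVP in the gas phase on the endo meta path.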